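Take the drawing, `Cl[C:3](=[CH2:1])[CH:2]=[O:5].C1C[CH:7]=[CH:4]O1>>Cl[C:3]1=[CH:2][O:5][C@@H:4]2OCC[C@@H:7]2[CH2:1]1`, and look at what sits on the reacting atoms: a chlorine on C3, which stands between the methylene end C1 and the aldehyde carbon C2, and a ring oxygen on C4, while C7 carries a ring methylene.

The step drawn here, read from left to right, is a hetero-Diels-Alder reaction of a heterodiene with an alkene.

What are the molecules? On the left you have `[CH2:1]=[C:3](Cl)[CH:2]=[O:5]`, an unsaturated aldehyde with a chain of four atoms: C1 double-bonded to C3, C3 single-bonded to C2, and C2 double-bonded to O5. Beside it you have `[CH:7]1=[CH:4]OCC1`, a five-membered ring of four carbons and one oxygen, with C7 and C4 as its two doubly bonded carbons. On the right you have one molecule, `ClC1=CO[C@@H]2OCC[C@@H]2C1`.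

Which bonds are new on the product side? C1-C7 forms, and O5-C4 forms. Which are gone? No bond is lost outright, yet three double bonds are gone: C1-C3 drops to a single bond, C2-O5 drops to a single bond, and C7-C4 drops to a single bond. C3-C2 rises to a double bond. The new ring has six members, C3, C2, O5, C4, C7 and C1, and it shares C7-C4 with the five-membered ring. C4 now holds two oxygens, and both C4 and C7 are drawn as stereocentres.

A reaction energy is the difference between the separate, relaxed molecules of the two sides; the comparison is of electronic energies in the gas phase; one set of geometries, optimised at B3LYP-D3(BJ)/def2-SVP, serves both levels.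

For this step the calculation gives a reaction energy of -36.3 kcal/mol at B3LYP-D3(BJ)/def2-SVP and of -29.4 kcal/mol at B3LYP-D3(BJ)/def2-TZVP, a shift of +6.9 kcal/mol.

In this class, with 174 steps counted, the shift has its median at +7.1 kcal/mol; +6.6 kcal/mol to +7.9 kcal/mol holds eight of ten; among those counted, this step lies inside that span.

For a further step in this class, add 7.1 kcal/mol to the value at B3LYP-D3(BJ)/def2-SVP, and the result estimates its reaction energy at B3LYP-D3(BJ)/def2-TZVP, allowing 0.8 kcal/mol (how far the span above reaches from its median); the margin is on the shift between the two levels alone, not on how accurate either level is.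

On this step: -36.3 kcal/mol plus 7.1 kcal/mol gives -29.2 kcal/mol; at B3LYP-D3(BJ)/def2-TZVP the calculation gives -29.4 kcal/mol; the difference, 0.2 kcal/mol, is inside the margin.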